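In `c1ccc(/[CH:3]=[CH:7]/[CH2:2][O:6][CH:9]=[CH2:8])nc1>>c1ccc([C@H:3]([CH2:8][CH:9]=[O:6])[CH:7]=[CH2:2])nc1`, the bond to be made is C8-C3 and the bond to be broken is O6-C2. As drawn, from left to right, this step is a Claisen-type [3,3]-sigmatropic rearrangement of an allyl vinyl or allyl aryl ether, sulfide or amine. The reactant is an ether in which O6 links two carbon chains. On one side, O6 is bonded to C9, which carries a double bond to the terminal methylene carbon C8. On the other side, O6 is bonded to the methylene carbon C2, which is joined to C7; C7 is doubly bonded to C3, and C3 carries a pyridine ring through the ring carbon next to the nitrogen. C9-O6 rises to a double bond, giving an aldehyde group at C9. C8-C9 drops to a single bond, with C8 lying between C9 and C3 in the product. C2-C7 rises to a double bond and C7-C3 drops to a single bond, giving a vinyl group on C3. In the product, C3 bears one hydrogen, the pyridine ring, C8 and C7, and it is a stereocentre, drawn with one configuration. All barriers rest on electronic energies from B3LYP-D3(BJ)/def2-SVP; every structure stays as optimised in the gas phase; a solvent model changes the energy alone; as its zero a barrier has the reactant at its lowest located minimum. This step has a barrier of 28.8 kcal/mol in the gas phase and one of 27.9 kcal/mol in a conductor-like polarizable continuum model of toluene: the change of medium shifts the barrier by -0.9 kcal/mol. Taking the 2,229 counted steps of the class together, the median shift of the barrier is -0.6 kcal/mol; eight of ten lie between -1.1 kcal/mol and -0.1 kcal/mol; this step is one of the counted; it lies within that span. Turning to a further step of this class, its barrier in the gas phase less 0.6 kcal/mol stands for the one in the conductor-like model of toluene, plus or minus 0.5 kcal/mol, the farthest that the span runs from its median; the margin is as wide as the shift scatters in the class and says nothing of a model's accuracy; at 0.5 kcal/mol the margin is over half of the median's 0.6 kcal/mol: the rule says which way the barrier shifts rather than how far. Taking this step as the case, 28.8 kcal/mol less 0.6 kcal/mol is 28.2 kcal/mol, and the calculation in the conductor-like model of toluene has 27.9 kcal/mol; the gap, 0.3 kcal/mol, lies inside the margin; had nothing been taken off, 0.9 kcal/mol would lie between the two.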